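`[c:2]1([cH:5]ccc[c:1]1[F:8])-[c:10]1[cH:9][nH]c2[c:6]1[cH:7]c(-c1cn(C)nc1)cn2`

Start with the rings. A five-membered ring with a hydrogen on its nitrogen shares an edge with a six-membered ring holding one nitrogen, and that fused pair carries two further rings. On the six-membered ring sits a pyrazole with a methyl group on one nitrogen. On the five-membered ring, at C10, sits a phenyl ring with a fluorine on C1, joined through the single bond C2-C10. Here is the drawing, with its atom labels: `[c:2]1([cH:5]ccc[c:1]1[F:8])-[c:10]1[cH:9][nH]c2[c:6]1[cH:7]c(-c1cn(C)nc1)cn2`

What moves? The phenyl ring swings about C2-C10 while the fused pair stays put. The step is a biaryl-type turn through the plane. Which neighbours flank that bond? Around C2-C10, C5 bears a hydrogen, C1 bears a fluorine, C9 bears a hydrogen and C6 belongs to a fused ring. What happens to them during the turn? Going through the plane brings C1 past C9 and C5 past C6. The source of both energies and geometries is a neural network potential, OrbMol v2. A forecaster had only the drawing and the motion to go on.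

The forecaster weighed conjugation between the two rings, which favoured flatness, against the contacts that resisted it in the flat form. In the passage drawn here, fluorine lay beside H9, and the forecaster judged that side roomy, as the exterior angles of the five-membered ring splayed outward, and took the contact with a polarised hydrogen next to the ring nitrogen as mildly favourable or at worst slightly repulsive. The real trouble, the forecaster thought, lay on the other side, where H5 pressed against H7 on the six-membered ring, the same strain that twists a simple phenylindole, and this was taken to supply most of the barrier. The opposite flat form was set aside as the dearer route, as it pushed fluorine into H7, and the pyrazole was dismissed as too remote to matter beyond minor electronic effects. For the start, the forecaster pictured a twist a little wider than in the parent without fluorine, keeping part of the conjugation while relieving the contact between H5 and H7. Flattening, in this view, gave up that relief, won back full conjugation and added a small fluorine penalty, which led to a commitment to a low barrier.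

Now the calculation. Where does the turn begin and end? The twist about C2-C10 is about 35° before the turn, 0° at the saddle point and about 35° after the turn. The guess for the twist at the start, 42°, lay about 7° too wide. At the transition state the dihedral angle C1-C2-C10-C6 comes to -179°. What about the frame around the bond? C2-C10 keeps the value 1.47 Å from start to end. At the transition state the angle C2-C10-C9 comes to 126°; it is 127° before the turn and 127° after the turn. How tight does the passage get? At the saddle point, where C1 meets C9, F8···H9 is down to 2.16 Å. The potential was built to copy ωB97M-V with def2-TZVPD. And on the other side? Where C5 passes C6, the nearest approach is H5···H7 at 1.85 Å.

What does the turn cost? Energies are gas-phase electronic energy, counted from the starting minimum. The path crosses a saddle point 1.9 kcal/mol above the start. The path was traced from one initial conformer. For the barrier the forecast came to 2.5 kcal/mol, 0.6 kcal/mol too high. Does either end win? The end minus the start is 0.0 kcal/mol, too little to call one the lower. The passage with C1 facing C6 was not computed.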